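Look at the board, please: the first reaction, `[H]/N=[C:11](/N)[O:2]N.C[CH:12]=[CH2:8]>>[H]/N=[C:11](/N)[C@@H:12](C)[CH2:8][O:2]N`, and the second reaction, `CN(C(N)=O)[CH:7]=[O:4].[H][H]>>CN(C(N)=O)[CH2:7][OH:4]`. Read each drawing the way you read any equation: the left side, the right side, then the atoms that carry labels. The named atoms are the ones whose bonds change, and every other atom simply comes along.

Take the first reaction. What goes in? The molecule `[H]/N=[C:11](/N)[O:2]N` is built around the carbon C11, which carries a nitrogen with its hydrogen through a double bond, an amino group through a single bond, and the oxygen O2. O2 in turn carries a second amino group. Beside it stands propene, `C[CH:12]=[CH2:8]`, whose double bond runs between C12, the carbon with the methyl group, and C8, the methylene end.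

Now follow the labels across the arrow. C12-C11 forms: the alkene carbon with the methyl group is now tied to the central carbon. C8-O2 forms: the methylene end picks up the oxygen. C11-O2 breaks, and the central carbon gives up its oxygen. C12-C8 drops to a single bond. You can count two bonds that form and one that breaks. Notice the direction of the addition in the drawing: the two alkene carbons have slid in between C11 and O2, with C12 on the side of C11 and C8 on the side of O2. At the saddle point the reacting atoms C11, O2, C8 and C12 form a ring of four atoms. On the right you find `[H]/N=[C:11](/N)[C@@H:12](C)[CH2:8][O:2]N`, a chain that runs from C11 through C12 and C8 to O2. C11 keeps its double-bonded nitrogen and its amino group, and O2 keeps its amino group. C12 now carries four different groups, and the drawing marks it as a stereocentre.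

The level is ωB97M-V/def2-TZVP on geometries from B3LYP-D3(BJ)/def2-SVP in the gas phase throughout; each barrier is counted from the separated molecules. Temperature 298.15 K; zero-point and thermal terms from a frequency calculation at B3LYP-D3(BJ)/def2-SVP. The barrier of the first reaction, kind by kind, in kcal/mol: 66.3 (electronic energy), 66.0 (with zero-point energy), 65.6 (enthalpy), 78.1 (free energy, harmonic, 1 atm), 76.4 (free energy, low modes after Grimme, 1 M).

Turn now to the second drawing. What goes in here? The second reaction starts from `CN(C(N)=O)[CH:7]=[O:4]`, a urea with only hydrogens on one nitrogen and, on the other, a methyl group and a formyl group. The labels sit on the formyl group: C7 with its hydrogen, double-bonded to O4. Next to it stands molecular hydrogen, `[H][H]`, made up of Ha and Hb.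

Across the arrow, Ha-Hb breaks. C7-Hb forms, and O4-Ha forms. C7-O4 drops to a single bond. You can watch the pair of hydrogens being shared out over the formyl group: Hb goes to the carbon, Ha to the oxygen. Check the hydrogens on C7 for yourself: one on the left, two on the right. The reacting atoms C7, O4, Ha and Hb form a ring of four atoms at the saddle point. On the right stands `CN(C(N)=O)[CH2:7][OH:4]`: the formyl group has become a hydroxymethyl group on the same nitrogen, while the methyl group and the urea carbonyl stand untouched.

Now hold the drawings next to each other. Each has a double bond that ends as a single bond, and in each a separate bond breaks, its two ends passing to the two ends of that double bond. In the first reaction the double bond joins carbon to carbon and the broken bond joins carbon to oxygen. In the second reaction the double bond joins carbon to oxygen and the broken bond joins hydrogen to hydrogen. The first reaction ends with a new carbon-carbon bond and a new carbon-oxygen bond, whereas every bond that forms in the second reaction ends on a hydrogen. You will find no ring in any drawn molecule on either side of either arrow, and no atom with a formal charge.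

For the second reaction, in kcal/mol: 71.0 in electronic energy, 72.3 with zero-point energy, 70.8 as an enthalpy, 78.7 as a free energy (harmonic, 1 atm), 76.9 as a free energy (low modes after Grimme, 1 M). At 298.15 K a move of the standard state from 1 atm to 1 M takes 1.9 kcal/mol (RT ln 24.46) off both free-energy barriers: two molecules become one saddle point in each reaction. Apart from the standard state, the last step moves the first reaction's barrier by about +0.2 and the second's by about +0.2 kcal/mol: the low modes' treatment after Grimme.

With the two drawings side by side, in the second reaction a hydrogen is among the atoms whose bonds form or break, in the first reaction none is; both start from two molecules and end as one; the two are paired because their electronic barriers lie within 5.0 kcal/mol, their heavy atoms within three, they share no molecule and are not of one class. The second reaction's barrier is the higher by 4.7 kcal/mol in electronic energy; in free energy (low modes after Grimme, 1 M) no more than 1.0 kcal/mol lies between the two. Zero-point energy changes the first reaction's barrier less the second's by -1.6, the step to enthalpy by +1.1, the step to free energy by +4.6 and the last step by +0.1 kcal/mol: +4.2 kcal/mol in all, from -4.7 kcal/mol in electronic energy to -0.5 kcal/mol in free energy (low modes after Grimme, 1 M); a plus raises the first reaction's barrier against the second's. No other step moves the gap as far as the step to free energy does; in 42 of every 100 pairs of this kind (a hydrogen at the changing bonds in one reaction alone; both from two molecules to one) chosen as this one is, computed alike, in which one step leads at all, the same step leads; what the step to free energy gives, zero-point energy takes back in part. From enthalpy to free energy (harmonic, 1 atm) the first reaction's barrier shifts by +12.5 and the second reaction's by +7.9 kcal/mol; 4.6 kcal/mol lies between the two steps, and the higher one is the first reaction's. Of the first reaction's step of +12.5 kcal/mol from enthalpy to free energy (harmonic, 1 atm), translation gives +10.7, rotation +5.7, the vibrations -3.9 kcal/mol. The second reaction's step from enthalpy to free energy (harmonic, 1 atm), +7.9 kcal/mol, by its parts: +8.4 from translation, +0.9 from rotation, -1.4 kcal/mol from vibrations. From the motion of whole molecules (translation and rotation) come 7.1 kcal/mol between the two steps, and 2.5 kcal/mol of that is taken back by the vibrations; in 82 of 100 pairs of this kind in which this step leads the larger of the two differences comes from the motion of whole molecules. In 67 of 100 pairs of this kind the zero-point step is the lower where a hydrogen is among the atoms whose bonds form or break; in this pair it is the other way round; here every pair of the kind is counted, whichever step leads, and only the two zero-point steps are compared.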